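As someone who makes molecules, I want to know from a drawing which atoms end up bonded to which, so I start with the drawing. At the reactant end of the path we have an open chain, `C/[C:5]([N:1]=[N+:4]=[N-:8])=[N:9]\c1ccco1`, and every bond is still as drawn there. C5 carries a methyl group, a double bond to N9 and a single bond to N1. N9 carries a furan ring, joined through the ring carbon next to the ring oxygen. N1 begins the azide group, the three nitrogens N1, N4 and N8 in a row, with a formal plus charge on N4 and a formal minus charge on N8. N9 and N8 are not bonded here.

The whole change, with the same labels on both sides, is `C/[C:5]([N:1]=[N+:4]=[N-:8])=[N:9]\c1ccco1>>C[c:5]1[n:1][n:4][n:8][n:9]1-c1ccco1`.

The step drawn here, read from left to right, is an azide-tetrazole ring closure.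

Read the right-hand side atom by atom. C5, N1, N4, N8 and N9 now make a five-membered ring of one carbon and four nitrogens. The methyl group is still on C5 and the furan ring is still on N9. One molecule goes in and one comes out, with the same atoms, and the formal charges of the azide group are gone from the drawing. The new bond is N9-N8, and it closes the ring. As drawn, no bond breaks. N9-C5 drops to a single bond, and C5-N1 gains double-bond character.

That leaves four things to settle. Where on the path does the transition state lie? How high is the climb to it? Does the path pause anywhere? And where does the product end lie relative to the reactant end?

The one contact to watch is N9-N8, by its length and its bond order; the bond orders are of Wiberg's kind, in the IAO basis. For the energies, barriers are counted from the minimum at the reactant end of the path; unless something else is named they are given in electronic energy, in the gas phase, at B3LYP-D3(BJ)/def2-SVP.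

Take a look at the gap between N9 and N8 on the way up. At 24% of the stretch of the path in which the bonds change the electronic energy at B3LYP-D3(BJ)/def2-SVP in the gas phase is 15.4 kcal/mol above the minimum at the reactant end of the path, with N9-N8 at 2.24 Å (bond order 0.24).

Now the same pair of atoms at the top of the climb. At 41% of that stretch the energy is 16.4 kcal/mol, with N9-N8 at 2.07 Å (bond order 0.39).

So where is that top, in terms of the bond changes? The transition state lies at 41% of the stretch of the path in which the bonds change. Judged by how far the bond changes have come, the transition state is early.

How high is it, then? The climb comes out as a 16.4 kcal/mol barrier in electronic energy above the minimum at the reactant end of the path at B3LYP-D3(BJ)/def2-SVP in the gas phase, and beside it stands a 15.6 kcal/mol barrier in electronic energy above the minimum at the reactant end of the path at ωB97M-V/def2-TZVP//B3LYP-D3(BJ)/def2-SVP in the gas phase.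

Does the path pause anywhere on the way? The path has a single stage.

Past the top, the thing to look for is the point where the new ring bond has come midway. N9-N8 is half changed at 59% of the stretch of the path in which the bonds change.

One more look at the same two nitrogens, further down the far side. At 77% of the stretch of the path in which the bonds change the electronic energy at B3LYP-D3(BJ)/def2-SVP in the gas phase is 9.1 kcal/mol above the minimum at the reactant end of the path, with N9-N8 at 1.66 Å (bond order 0.85). At 77% of that stretch the path is not yet at its end: the energy there lies 14.7 kcal/mol above the minimum at the product end of the path. The step as a whole carries a reaction energy of -5.6 kcal/mol in electronic energy between the minima at the two ends of the path at B3LYP-D3(BJ)/def2-SVP in the gas phase. With the geometries unchanged, a better level, ωB97M-V/def2-TZVP, gives this step a reaction energy of -13.9 kcal/mol.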